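How high is the barrier of the step `C(COc1cccc(Cl)c1)Cc1[c:3]([O-:5])c2ccccc2oc1=O.C=C[CH2:6][Br:8]>>O(c1cccc(c1)Cl)CCCc1c(=O)oc2ccccc2[c:3]1[O:5][CH2:6]C=C.[Br-:8]`, given that its one saddle point can be quoted as several correct numbers?

O5 bears the formal negative charge and sits on C3, a carbon of a ring that also holds a carbonyl group. The ring carbon next to C3 carries a three-carbon chain that ends in a chlorophenoxy group. C6 is the methylene carbon of the allyl bromide, bonded to Br8 and to a vinyl group. O5-C6 forms and C6-Br8 breaks, which leaves the allyl group on O5 and bromide as the second product.

As drawn, the step is a displacement of halide from an alkyl halide by an aryloxide.

How high does the saddle point lie, in which kind of energy, and counted from what? For this step, the zero is the separate molecules, with gas-phase electronic energy, except where stated. The origin of both energies and geometries is the neural network potential OrbMol v2. The computation finds a barrier that comes to 8.3 kcal/mol in electronic energy above the isolated molecules. The barrier comes from one starting conformer.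

Next comes the kind of energy. The free energy here treats low modes after Grimme: the entropy of each vibration lies between that of a harmonic oscillator and that of a free rotor, a softer vibration lying closer to the rotor, while zero-point energy and enthalpy stay harmonic. On the scale of free energy (298 K, 1 atm, low modes after Grimme), the barrier from the separated molecules stands 14.9 kcal/mol above its value in electronic energy. The step then has a barrier that comes to 23.2 kcal/mol in free energy above the isolated molecules.

From where is the barrier counted? Two partners offer two zeros: the separated molecules, and the minimum in which the two lie together. From the complex of the two partners the electronic barrier is 10.9 kcal/mol higher than from the isolated molecules. The saddle point then carries a barrier that comes to 19.2 kcal/mol in electronic energy above the complex of the two partners. Its free-energy counterpart is a barrier that comes to 21.0 kcal/mol in free energy above the partners' complex. The potential aims to copy ωB97M-V with def2-TZVPD.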